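Five reacting atoms form the ring at the saddle point of the step `C1CC1[N+:8](=[CH2:5])[O-:2].Fc1c(F)c(F)c([C:6]#[CH:7])c(F)c1F>>Fc1c(F)c(F)c([C:6]2=[CH:7][O:2][N:8](C3CC3)[CH2:5]2)c(F)c1F`. That ring runs through C5, N8, O2, C7 and C6, then back to C5. Two molecules stand on the left. One has a cyclopropyl group on N8, a double bond from N8 to C5, a formal positive charge on N8 and a formal negative charge on O2. The other carries a pentafluorophenyl group on C6 and a hydrogen on C7, with a triple bond between these two carbons. As drawn, from left to right, this step is a 1,3-dipolar cycloaddition of a nitrone to an alkyne. Two bonds form: C5-C6 and O2-C7. C5-N8 drops to a single bond, and C6-C7, triple on the left, is a double bond on the right. The product holds a five-membered ring of C5, C6, C7, O2 and N8, with the cyclopropyl group still on N8 and the pentafluorophenyl group still on C6.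

The saddle point and the minima on both sides were optimised at B3LYP-D3(BJ)/def2-SVP, and every other level here is a single point on those geometries. How high is the barrier at each level for this one saddle point? What reaction energy does each level give for the two sides of the step? And how large is the gap, level by level, from the barrier at the level of the geometry? Here the level is B3LYP-D3(BJ)/def2-SVP in the gas phase, energies are told in electronic energy and a barrier is measured from the separated molecules, save where something else is named.

The level of the geometry yields a barrier that comes to 7.4 kcal/mol above the separated molecules, in electronic energy at B3LYP-D3(BJ)/def2-SVP in the gas phase. Among the four single points, the step opens with a barrier that comes to 13.9 kcal/mol above the separated molecules, in electronic energy at B3LYP/6-31G(d)//B3LYP-D3(BJ)/def2-SVP in the gas phase. The next single point assigns it a barrier that comes to 11.2 kcal/mol above the separated molecules, in electronic energy at M06-2X/6-311+G(d,p)//B3LYP-D3(BJ)/def2-SVP in the gas phase. Then comes a barrier that comes to 13.1 kcal/mol above the separated molecules, in electronic energy at M06-2X/def2-TZVP//B3LYP-D3(BJ)/def2-SVP in the gas phase. The remaining single point computes a barrier that comes to 14.2 kcal/mol above the separated molecules, in electronic energy at ωB97X-D/def2-TZVP//B3LYP-D3(BJ)/def2-SVP in the gas phase.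

Now the two sides of the step, each taken as separate molecules. The calculation finds a reaction energy that comes to -53.6 kcal/mol between the separate, relaxed molecules of the two sides, in electronic energy at B3LYP-D3(BJ)/def2-SVP in the gas phase. The single points, in the same sequence, begin with a reaction energy that comes to -49.7 kcal/mol between the separate, relaxed molecules of the two sides, in electronic energy at B3LYP/6-31G(d)//B3LYP-D3(BJ)/def2-SVP in the gas phase. Behind it stands a reaction energy that comes to -52.6 kcal/mol between the separate, relaxed molecules of the two sides, in electronic energy at M06-2X/6-311+G(d,p)//B3LYP-D3(BJ)/def2-SVP in the gas phase. Next comes a reaction energy that comes to -51.0 kcal/mol between the separate, relaxed molecules of the two sides, in electronic energy at M06-2X/def2-TZVP//B3LYP-D3(BJ)/def2-SVP in the gas phase. The sequence ends with a reaction energy that comes to -51.2 kcal/mol between the separate, relaxed molecules of the two sides, in electronic energy at ωB97X-D/def2-TZVP//B3LYP-D3(BJ)/def2-SVP in the gas phase.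

Each single point can now be set beside the level of the geometry, in the same sequence once again. For the first of them, in electronic energy in the gas phase, the change from B3LYP-D3(BJ)/def2-SVP to B3LYP/6-31G(d)//B3LYP-D3(BJ)/def2-SVP raises the barrier, counted from the separated molecules, by 6.5 kcal/mol. For the second, in electronic energy in the gas phase, the change from B3LYP-D3(BJ)/def2-SVP to M06-2X/6-311+G(d,p)//B3LYP-D3(BJ)/def2-SVP raises the barrier, counted from the separated molecules, by 3.8 kcal/mol. For the third, in electronic energy in the gas phase, the change from B3LYP-D3(BJ)/def2-SVP to M06-2X/def2-TZVP//B3LYP-D3(BJ)/def2-SVP raises the barrier, counted from the separated molecules, by 5.7 kcal/mol. For the fourth, in electronic energy in the gas phase, the change from B3LYP-D3(BJ)/def2-SVP to ωB97X-D/def2-TZVP//B3LYP-D3(BJ)/def2-SVP raises the barrier, counted from the separated molecules, by 6.8 kcal/mol.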